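`Fc1cccc([N:5]=[N+:1]=[N-:4])c1.C[C:6]#[C:2]Br>>C[c:6]1[n:5](-c2cccc(F)c2)[n:1][n:4][c:2]1Br`

`CC(C)(C)[N:5]=[N+:1]=[N-:4].C[C:6]#[C:2]Br>>CC(C)(C)[n:5]1[n:1][n:4][c:2](Br)[c:6]1C`

As drawn, from left to right, either reaction is a 1,3-dipolar cycloaddition of an azide to an alkyne.

What stays the same in both reactions is the alkyne and the set of bonds that are made. The alkyne is a propyne with bromine on one end: C2 carries the bromine, C6 carries a methyl group, and C6-C2 is the triple bond. The azide is a chain of three nitrogens, drawn with a positive charge on the central N1 and a negative charge on the terminal N4; N5, at the other end of the chain, carries the substituent. Two bonds form, N5-C6 and N4-C2, and none is drawn as breaking. The triple bond C6-C2 and the double bond N1-N4 both remain as bonds of the new ring.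

The one group that is changed is the substituent on N5, an atom that gains a bond. In the 3-fluorophenyl member N5 is bonded to a benzene ring whose fluorine stands meta to that nitrogen. In the tert-butyl member N5 is bonded to a carbon that bears three methyl groups. Each product is a triazole, a five-membered ring of N5, N1, N4, C2 and C6, in which the varied group on N5 stands next to the methyl-bearing C6 and the bromine-bearing C2 is bonded to N4.

The geometries come from B3LYP-D3(BJ)/def2-SVP for both kinds of energy, the harmonic frequencies from the same level; gaps of 1.0 kcal/mol or less are left uncalled; the numbers compared are barriers at B3LYP-D3(BJ)/def2-SVP in the gas phase; both members' barriers are counted from the separated molecules; a free energy here means 298.15 K and an ideal gas at 1 atm for every molecule; the free energy, unlike the electronic energy, counts that two separate molecules give up free motion to reach one saddle point.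

In electronic energy the barrier is 16.2 kcal/mol for the 3-fluorophenyl member and 17.6 kcal/mol for the tert-butyl member: the 3-fluorophenyl member has the lower barrier, by 1.4 kcal/mol.

In free energy the calculation gives 28.2 kcal/mol for the 3-fluorophenyl member and 29.8 kcal/mol for the tert-butyl member, a gap of 1.6 kcal/mol with the 3-fluorophenyl member as the lower.

With the change of the kind of energy the 3-fluorophenyl member's barrier moves by +12.0 kcal/mol and the tert-butyl member's by +12.2 kcal/mol; the gap between the two, counted as the tert-butyl member's barrier less the 3-fluorophenyl member's, changes from +1.4 kcal/mol to +1.6 kcal/mol, by 0.2 kcal/mol.

Among 420 counted pairs that 327 reactions of the class form, a barrier's move has a median size of 12.5 kcal/mol, a gap's move one of 0.5 kcal/mol, and eight of ten gaps move by no more than 1.0 kcal/mol; counted over the 226 pairs whose gap is called in electronic energy: the same order in free energy in 165, the other order in 3, too close to call in 58; this pair is among those counted.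

Should a further pair of this class come up, the gap in free energy is usually found within 1.0 kcal/mol of the gap in electronic energy; against a gap's 0.5 kcal/mol, a barrier's own median move is 12.5 kcal/mol: twice as much or more; these numbers are on the change of the kind of energy alone, not on how true the harmonic treatment is.

For this pair the gap's move is 0.2 kcal/mol: within the 1.0 kcal/mol that covers eight cases of ten; the pair's order holds: the 3-fluorophenyl member has the lower barrier in electronic energy and in free energy.

How often such an estimate holds was counted on some computed cases of the class; for further cases it may hold less often.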